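Which bonds have to be made and broken in `C[C:1](=[O:6])[N:8](c1ccoc1)[Si:7](C)(C)C>>C/[C:1]([O:6][Si:7](C)(C)C)=[N:8]\c1ccoc1`, and what barrier does this step have?

Si7-O6 has to be made and Si7-N8 has to be broken. As drawn, from left to right, this step is a 1,3-shift of a silyl group from nitrogen to oxygen. To see what that involves, let us go through the reactant one reacting atom at a time. It is an amide whose nitrogen, N8, has three neighbours: the carbonyl carbon C1, the silicon Si7 and a carbon of a furan ring. That ring has five atoms, four carbons and one oxygen, and the carbon joined to N8 has no bond to the ring oxygen. Si7 carries three methyl groups, which makes it a trimethylsilyl group, and N8 is its fourth neighbour. C1 carries a methyl group, has a single bond to N8, and has a double bond to O6. In the reactant, O6 has no other neighbour. Both N8 and O6 are therefore bonded to C1, and the silicon starts on one of these two neighbours and ends on the other.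

In the product, a silyl imidate, Si7 stands on O6. C1-O6 drops to a single bond, and N8-C1 rises to a double bond. N8 now bears C1 and the furan ring alone. As drawn, the furan ring and the methyl group on C1 lie on the same side of that new double bond. None of the bonds in the furan ring or in the methyl groups changes.

Geometries from B3LYP-D3(BJ)/def2-SVP; on them electronic energies in the gas phase, barriers from the reactant at its lowest located minimum. The barrier of this step: 17.8 kcal/mol at B3LYP-D3(BJ)/def2-SVP; 16.5 kcal/mol at ωB97M-V/def2-TZVP; the move, -1.3 kcal/mol. Among the 92 steps of its class computed alike the median move is -2.1 kcal/mol; between -3.6 kcal/mol and -1.5 kcal/mol lie eight of ten: this step lies over the upper end of that span. What to allow for on a next step of this class computed alike: 1.5 kcal/mol around the barrier at B3LYP-D3(BJ)/def2-SVP with the class's median added, as in eight of ten or more of these steps. This step's own sum, 15.7 kcal/mol, misses its barrier at ωB97M-V/def2-TZVP by 0.8 kcal/mol: within the allowance; the allowance is the longer of the span's two sides, so a step beyond the span's nearer end can still lie within the allowance; with nothing added the two barriers lie 1.3 kcal/mol apart; this step is one of the 92 steps counted.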